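What can be read off the drawings before any number is asked for? The diene `C[C:4]1=[CH:2]CC[CH:1]=[CH:8]1` is a six-membered ring with two conjugated double bonds, and its partner is `[CH2:9]=[O:6]`. The ends of the diene are C2 and C1. The methyl group sits on C4, an inner carbon of the diene, and C4 is bonded to C2. The other inner carbon, C8, bears only hydrogen and is bonded to C1. Behind C2 and C1 the ring is completed by two methylene groups, one next to each end. The small partner has two unlike ends, the methylene carbon C9 and the oxygen O6.

Which way round does it add? That is the fork. On path 1, C2-C9 forms and C1-O6 forms, giving `C[C:4]1=[CH:8][C@@H:1]2CC[C@H:2]1[CH2:9][O:6]2`. On path 2, C1-C9 forms and C2-O6 forms, giving `CC1=C[C@@H]2CC[C@H]1OC2`. The rest of the drawing changes alike on both paths: the two double bonds of the diene become single, a double bond appears between the inner carbons, and the carbonyl bond becomes single.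

What would one say from the structures alone? The forecaster reasoned that the diene would give electrons and the carbonyl compound would take them. It pictured C9 as the end that should seek electrons, with O6 expected to bind afterwards. The forecaster argued that the choice should rest on which diene end is the better partner for C9. It reasoned that a methyl group on an inner carbon should push electron density to the neighbouring end, C2, while C1 would be the less activated end. The forecaster thought that the space around the two ends would differ hardly at all. The forecaster expected that path 1 would have the lower barrier, by a gap of the size that a single methyl group should bring.

A barrier means nothing until its terms are fixed: what follows is electronic energy at ωB97M-V/def2-TZVP on geometries from B3LYP-D3(BJ)/def2-SVP in the gas phase wherever nothing else is named, with each barrier counted from the separated molecules. On the question of which way the fork leans, the blind forecast that path 1 would have the lower barrier holds: the barrier in electronic energy above the separated molecules at ωB97M-V/def2-TZVP//B3LYP-D3(BJ)/def2-SVP in the gas phase on path 2, 21.6 kcal/mol, is higher than that on path 1, 19.4 kcal/mol. How wide is the gap? The blind forecast of 1.8 kcal/mol for the gap by which path 1 would lie below the other, both barriers taken in electronic energy above the separated molecules at ωB97M-V/def2-TZVP//B3LYP-D3(BJ)/def2-SVP in the gas phase, came out 0.4 kcal/mol too small, which counts as a hit.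

Now each path has to be followed to its saddle point, and the thing to know there is how close the partners have come. The optimised structure of path 1 has lengths of 2.01 Å for C2-C9 and 2.15 Å for C1-O6 at the transition state of path 1. Path 2 shows lengths of 2.04 Å for C1-C9 and 2.10 Å for C2-O6 at the transition state of path 2.

Lengths of unlike bonds cannot be set against each other directly, and a second yardstick is needed: the bond orders are of Wiberg's kind, in the IAO basis and the charges are IAO charges, at B3LYP-D3(BJ)/def2-SVP. By that yardstick, at the transition state of path 1, C1-O6 is less advanced than C2-C9. Where along the way do the saddle points lie? In the calculation the transition state is early in both paths.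

What about the charges? On the small partner, the two paths are about the same in the charge on C9 and the charge on O6, all at the transition state. On the diene ends, path 1 has a charge of -0.14 e on C2 at the transition state of path 1 and a charge of 0.01 e on C1. Path 2 has a charge of -0.13 e on C1 at the transition state of path 2 and a charge of 0.01 e on C2.

Do the products tell the paths apart? As computed, the reaction energy in electronic energy between the separate, relaxed molecules of the two sides at ωB97M-V/def2-TZVP//B3LYP-D3(BJ)/def2-SVP in the gas phase on path 2, -25.4 kcal/mol, and that on path 1, -25.6 kcal/mol, are about the same.

Does the order of the barriers hang on the level of the energy? At the level of the geometries themselves, the barrier in electronic energy above the separated molecules at B3LYP-D3(BJ)/def2-SVP in the gas phase on path 2, 15.8 kcal/mol, is higher than that on path 1, 14.1 kcal/mol.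

That leaves the verdict from the common zero: the barrier in electronic energy above the separated molecules at ωB97M-V/def2-TZVP//B3LYP-D3(BJ)/def2-SVP in the gas phase of path 1 lies 2.2 kcal/mol below that of path 2, and path 1 is favoured over path 2, of the paths computed.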